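Same two starting materials, two possible products. On both routes the alkyne `CC(=O)OCC[C:9]#[CH:3]` meets the sulfur compound `C[S:7][OH:2]`, and the whole difference lies in which end of the triple bond takes the sulfur. C3 is the terminal carbon, with its one hydrogen; C9 carries the chain that runs on to the ester group. Adding anything across an alkyne, a synthetic chemist starts with one question: which carbon gets the sulfur and which gets the hydrogen?

The route to C3 is drawn as `CC(=O)OCC[C:9]#[CH:3].C[S:7][OH:2]>>CC(=O)OCC/[CH:9]=[CH:3]/[S@:7](C)=[O:2]`. C3-S7 forms, C9-H2 forms and O2-H2 breaks, and the triple bond C9-C3 drops to a double bond. The route to C9 is drawn as `CC(=O)OCC[C:9]#[CH:3].C[S:7][OH:2]>>CC(=O)OCC[C:9](=[CH2:3])[S@:7](C)=[O:2]`. The same atoms swap jobs: C9-S7 forms, C3-H2 forms, O2-H2 breaks, and C3-C9 drops to a double bond. Each route is one step. H2 leaves O2 and lands on one alkyne carbon in the same step in which S7 joins the other. S7 keeps its methyl group and O2, which ends up doubly bonded to it in both products, `CC(=O)OCC/[CH:9]=[CH:3]/[S@:7](C)=[O:2]` and `[CH2:3]=[C:9](CCOC(C)=O)[S@:7](C)=[O:2]`. The route to C3 leaves one hydrogen on each carbon of the double bond. The route to C9 leaves a methylene end, with the sulfur and the chain both on C9.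

A word on terms before the questions: by bond order is meant the Wiberg bond order in the IAO basis, by charge the IAO charge, at B3LYP-D3(BJ)/def2-SVP. How far have the changing bonds come at each transition state? How high is each barrier from the shared starting point? And once the two transition states stand side by side, what sets them apart?

Start with the route to C3, where the optimised structure has C9-H2 at 1.49 Å and C3-S7 at 2.33 Å and O2-H2 at 1.14 Å at the transition state of the sulfur at less substituted carbon path. The route to C9 shows C3-H2 at 1.46 Å and C9-S7 at 2.36 Å and O2-H2 at 1.15 Å at the transition state of the sulfur at more substituted carbon path. Each set names the new carbon-hydrogen bond, the new carbon-sulfur bond and the breaking O2-H2, in that order.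

Now the height of the two routes. Unless the sentence names something else, read every energy as electronic energy at ωB97M-V/def2-TZVP on geometries from B3LYP-D3(BJ)/def2-SVP in the gas phase and every barrier as measured from the separated molecules. Set side by side, going from the sulfur at less substituted carbon path to the sulfur at more substituted carbon path lowers the barrier in electronic energy above the separated molecules at ωB97M-V/def2-TZVP//B3LYP-D3(BJ)/def2-SVP in the gas phase by 2.3 kcal/mol, from 15.0 kcal/mol to 12.7 kcal/mol. On that gap, the sulfur at more substituted carbon path is favoured over the sulfur at less substituted carbon path, of the paths computed.

Where do the two transition states part company? One question is where each stands along its path: the transition state of the sulfur at less substituted carbon path is early, while the transition state of the sulfur at more substituted carbon path is central. Then the moving hydrogen: how does it stand between O2 and its new carbon? At the transition state of the sulfur at less substituted carbon path, O2-H2 and C9-H2 are about equally far along, and O2-H2 and C3-H2 are about equally far along at the transition state of the sulfur at more substituted carbon path. Turning to the atoms of the sulfur compound, the two paths are about the same in the O2-H2 distance, the charge on S7, the charge on O2 and the charge on H2, all at the transition state.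

That leaves the two alkyne carbons. In each pair of charges here, the carbon receiving the hydrogen comes ahead of the carbon receiving the sulfur. The route to C3 has -0.18 e on C9 at the transition state of the sulfur at less substituted carbon path and -0.23 e on C3. The route to C9 has -0.37 e on C3 at the transition state of the sulfur at more substituted carbon path and -0.03 e on C9.

And the products? Once the new bonds are complete, the reaction energy in electronic energy between the separate, relaxed molecules of the two sides at ωB97M-V/def2-TZVP//B3LYP-D3(BJ)/def2-SVP in the gas phase on the sulfur at less substituted carbon path, -30.7 kcal/mol, and that on the sulfur at more substituted carbon path, -31.6 kcal/mol, are about the same. A second look at the barriers closes the comparison: the barrier in electronic energy above the separated molecules at B3LYP-D3(BJ)/def2-SVP in the gas phase on the sulfur at less substituted carbon path, 7.8 kcal/mol, and that on the sulfur at more substituted carbon path, 7.0 kcal/mol, are about the same.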